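Student: How high is the barrier of this step, and how much does that number depend on the kind of calculation?

Tutor: Start with the drawing, and with the groups that stand on the atoms that change: `C[C:4]1=[C:9](c2ccco2)[N:6](C)[C:3](=[O:2])[C:10]1=[O:5]>>C[C:4](/[C:9](c1ccco1)=[N:6]/C)=[C:10]=[O:5].[C-:3]#[O+:2]`. As drawn, from left to right, this step is a loss of carbon monoxide from a pyrrole-2,3-dione to an imidoylketene.

The molecule on the left is a five-membered ring of four carbons and one nitrogen: C3, C10, C4, C9 and N6. C3 and C10 are neighbouring carbonyl carbons, with O2 on C3 and O5 on C10. C3 is also bonded to N6, which carries a methyl group, so C3 and O2 form an amide carbonyl, while C10 and O5 form a ketone carbonyl. The remaining two ring atoms, C4 and C9, share the ring's carbon-carbon double bond. C4 bears a methyl group and is bonded to C10. C9 bears a furan ring, joined through the carbon next to the furan oxygen, and is bonded to N6.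

Two bonds break, N6-C3 and C3-C10, and both belong to C3, so that carbon leaves the ring with O2 on it. This opens the ring and sets free carbon monoxide, `[C-:3]#[O+:2]`, in which C3-O2 is a triple bond. In the open chain, N6-C9 rises to a double bond, C4-C9 drops to a single bond, and C10-C4 rises to a double bond. The product `C/[N:6]=[C:9](/[C:4](C)=[C:10]=[O:5])c1ccco1` therefore holds two new groups: an imine between C9 and N6, and a ketene made up of C4, C10 and O5.

On geometries from B3LYP-D3(BJ)/def2-SVP throughout: electronic energies in the gas phase, with barriers from the reactant at its lowest located minimum. 53.2 kcal/mol at B3LYP-D3(BJ)/def2-SVP, 47.5 kcal/mol at B3LYP-D3(BJ)/def2-TZVP: this step's barrier moves by -5.7 kcal/mol between the two. Among the 125 steps of its class computed alike the median move is -5.1 kcal/mol; between -5.6 kcal/mol and -4.6 kcal/mol lie eight of ten: this step lies under the lower end of that span. Add the class's median to a barrier at B3LYP-D3(BJ)/def2-SVP: in eight of ten or more of these steps the sum lay within 0.5 kcal/mol of the barrier at B3LYP-D3(BJ)/def2-TZVP; on a next step of the class allow for as much. On this step itself 53.2 kcal/mol with the median added gives 48.1 kcal/mol, 0.6 kcal/mol from the 47.5 kcal/mol at B3LYP-D3(BJ)/def2-TZVP: outside that allowance; without the median added the miss is 5.7 kcal/mol; this step is one of the 125 steps counted.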